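What can be read off the drawing, before any energy is asked for? The reaction as drawn is `CS/[CH:2]=[CH:6]/[CH:7]=[CH2:4].N#C[C:3](C#N)=[CH2:5]>>CS[C@H:2]1[CH:6]=[CH:7][CH2:4][C:3](C#N)(C#N)[CH2:5]1`. A methylthio group sits on C2, and C2 is one end of the chain C2, C6, C7, C4. At the other end, C4 is a bare methylene end. The second molecule carries two cyano groups on C3, and its C5 is a bare methylene end as well. Two new bonds form, C4-C3 and C2-C5, and the product is a ring of six atoms. C7-C6 rises to a double bond, C4-C7 drops to a single bond, C6-C2 drops to a single bond, and C3-C5 drops to a single bond.

As drawn, from left to right, this step is a Diels-Alder reaction.

What might be guessed from these structures alone? The forecaster reasoned that the sulfur lone pair should feed electrons into the chain and that the two cyano groups should lower the empty orbital of the second molecule. The forecaster judged this pairing favourable, and it expected a barrier well under that of an unsubstituted pair. The forecaster argued that trading two pi bonds for two sigma bonds should release a great deal of energy. The forecaster thought that conjugation lost at the sulfur and at the cyano groups would trim that gain slightly.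

A barrier means nothing until its terms are fixed. Here the level is ωB97M-V/def2-TZVP//B3LYP-D3(BJ)/def2-SVP in the gas phase, the energies are given in electronic energy and a barrier is counted from the separated molecules, unless something else is named. How high, then, is the saddle point? The calculation finds a barrier that comes to 14.6 kcal/mol in electronic energy above the separated molecules at ωB97M-V/def2-TZVP//B3LYP-D3(BJ)/def2-SVP in the gas phase. The blind forecast of 12.0 kcal/mol for the barrier in electronic energy above the separated molecules at ωB97M-V/def2-TZVP//B3LYP-D3(BJ)/def2-SVP in the gas phase was 2.6 kcal/mol too low.

Does that number depend on its zero? The two molecules can also sit together in a complex. The step then has a barrier that comes to 19.1 kcal/mol in electronic energy above the complex of the two partners at ωB97M-V/def2-TZVP//B3LYP-D3(BJ)/def2-SVP in the gas phase. How far apart do the two zeros lie on the geometries' own method? Counted from the complex of the two partners the barrier in electronic energy at B3LYP-D3(BJ)/def2-SVP in the gas phase is 6.7 kcal/mol higher than counted from the separated molecules. One caution: in a basis of this size each partner borrows the other's basis functions once the two are close, which lowers the complex and the transition state by a few kcal/mol against the separated molecules (basis-set superposition).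

What happens to the number when the method changes and the structures stay put? On the geometries optimised at B3LYP-D3(BJ)/def2-SVP, the saddle point's and those of the minima on both sides, the barrier in electronic energy above the separated molecules in the gas phase comes to 8.6 kcal/mol at B3LYP-D3(BJ)/def2-SVP, 7.9 kcal/mol at B3LYP-D3(BJ)/6-31G(d), 6.2 kcal/mol at PBE0-D3(BJ)/def2-SVP, 12.4 kcal/mol at ωB97X-D/def2-SVP and 14.6 kcal/mol at ωB97M-V/def2-TZVP. How far does each change move the barrier from the value on the geometries' own method? Begin with the basis set: in electronic energy in the gas phase, the change from B3LYP-D3(BJ)/def2-SVP to B3LYP-D3(BJ)/6-31G(d)//B3LYP-D3(BJ)/def2-SVP moves the barrier, counted from the separated molecules, by 0.7 kcal/mol: the two values count as about the same. Next comes a change of functional: in electronic energy in the gas phase, the change from B3LYP-D3(BJ)/def2-SVP to PBE0-D3(BJ)/def2-SVP//B3LYP-D3(BJ)/def2-SVP lowers the barrier, counted from the separated molecules, by 2.4 kcal/mol. A further functional remains: in electronic energy in the gas phase, the change from B3LYP-D3(BJ)/def2-SVP to ωB97X-D/def2-SVP//B3LYP-D3(BJ)/def2-SVP raises the barrier, counted from the separated molecules, by 3.8 kcal/mol.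

Where does the step lead? The path shows a reaction energy of -37.8 kcal/mol in electronic energy between the minima at the two ends of the path at ωB97M-V/def2-TZVP//B3LYP-D3(BJ)/def2-SVP in the gas phase. The same path also shows a reaction energy of -33.2 kcal/mol in electronic energy between the minima at the two ends of the path at B3LYP-D3(BJ)/def2-SVP in the gas phase. The two sides show a reaction energy of -45.8 kcal/mol in electronic energy between the separate, relaxed molecules of the two sides at ωB97M-V/def2-TZVP//B3LYP-D3(BJ)/def2-SVP in the gas phase. The blind forecast of -35.0 kcal/mol for the reaction energy in electronic energy between the separate, relaxed molecules of the two sides at ωB97M-V/def2-TZVP//B3LYP-D3(BJ)/def2-SVP in the gas phase was 10.8 kcal/mol too high.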